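`C/[C:7](C1OCCO1)=[S+:1]\[O-:8].C[CH:3]=[CH2:2]`

C7 carries a methyl group and a dioxolane ring and is double-bonded to S1, and S1 bears O8; in the alkene, C3 carries a methyl group and C2 is a terminal methylene. The reaction as drawn is `C/[C:7](C1OCCO1)=[S+:1]\[O-:8].C[CH:3]=[CH2:2]>>C[C@@:7]1(C2OCCO2)[S:1][O:8][CH2:2][C@H:3]1C`. As drawn, from left to right, this step is a 1,3-dipolar cycloaddition of a sulfine (a thiocarbonyl oxide) to an alkene. Two bonds form, C7-C3 and O8-C2, and the reacting atoms make up a ring of five atoms on an exo path. C7-S1 and C3-C2 each drop to a single bond.

The forecaster reasoned that the weak donor methyl group on C3 would give no strong electronic acceleration. It expected an ordinary barrier for this class of step. It expected the quaternary center forming at C7 to raise that barrier further. The forecaster reasoned that the carbon-sulfur and carbon-carbon pi bonds would be traded for a new carbon-carbon and a new carbon-oxygen sigma bond. The forecaster judged sulfine pi bonds to be weak and expected a strongly favorable exchange. It expected the new ring and the lost conjugation to offset part of that gain. The step should run clearly downhill in electronic energy.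

How high is the saddle point? Throughout, barriers are counted from the separated molecules; unless something else is named they are given in electronic energy, in the gas phase, at ωB97M-V/def2-TZVP//B3LYP-D3(BJ)/def2-SVP. The calculation finds a barrier in electronic energy above the separated molecules at ωB97M-V/def2-TZVP//B3LYP-D3(BJ)/def2-SVP in the gas phase that comes to 27.3 kcal/mol. The blind forecast of 23.0 kcal/mol for the barrier in electronic energy above the separated molecules at ωB97M-V/def2-TZVP//B3LYP-D3(BJ)/def2-SVP in the gas phase came out 4.3 kcal/mol too low.

The same saddle point carries a barrier in electronic energy with zero-point energy above the separated molecules at ωB97M-V/def2-TZVP//B3LYP-D3(BJ)/def2-SVP in the gas phase that comes to 29.2 kcal/mol. Beside it stands a barrier in enthalpy above the separated molecules at ωB97M-V/def2-TZVP//B3LYP-D3(BJ)/def2-SVP in the gas phase that comes to 28.2 kcal/mol. Next comes a barrier in free energy (harmonic, 1 atm) above the separated molecules at ωB97M-V/def2-TZVP//B3LYP-D3(BJ)/def2-SVP in the gas phase that comes to 42.5 kcal/mol. The treatment of low modes after Grimme gives each vibration an entropy between that of a harmonic oscillator and that of a free rotor, closer to the rotor the softer the vibration, while zero-point energy and enthalpy stay harmonic. That treatment leads to a barrier in free energy (low modes after Grimme, 1 atm) above the separated molecules at ωB97M-V/def2-TZVP//B3LYP-D3(BJ)/def2-SVP in the gas phase that comes to 42.7 kcal/mol. The other standard state brings a barrier in free energy (harmonic, 1 M) above the separated molecules at ωB97M-V/def2-TZVP//B3LYP-D3(BJ)/def2-SVP in the gas phase that comes to 40.6 kcal/mol and a barrier in free energy (low modes after Grimme, 1 M) above the separated molecules at ωB97M-V/def2-TZVP//B3LYP-D3(BJ)/def2-SVP in the gas phase that comes to 40.8 kcal/mol.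

The geometries can stay as they are while the method changes. The barrier in electronic energy above the separated molecules in the gas phase, always with the saddle point and the minima on both sides as optimised at B3LYP-D3(BJ)/def2-SVP, comes to 16.1 kcal/mol at B3LYP-D3(BJ)/def2-SVP, 24.8 kcal/mol at B3LYP-D3(BJ)/def2-TZVP, 18.7 kcal/mol at M06-2X/6-31G(d), 27.0 kcal/mol at M06-2X/def2-TZVP and 27.3 kcal/mol at ωB97M-V/def2-TZVP. Taken one by one, set against B3LYP-D3(BJ)/def2-SVP, B3LYP-D3(BJ)/def2-TZVP//B3LYP-D3(BJ)/def2-SVP raises the barrier, counted from the separated molecules, by 8.7 kcal/mol, both in electronic energy in the gas phase. In the same comparison, set against B3LYP-D3(BJ)/def2-SVP, M06-2X/6-31G(d)//B3LYP-D3(BJ)/def2-SVP raises the barrier, counted from the separated molecules, by 2.6 kcal/mol, both in electronic energy in the gas phase, and set against B3LYP-D3(BJ)/def2-SVP, M06-2X/def2-TZVP//B3LYP-D3(BJ)/def2-SVP raises the barrier, counted from the separated molecules, by 10.9 kcal/mol, both in electronic energy in the gas phase.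

The continuum models come last. Going from the gas phase to a conductor-like polarizable continuum model of acetonitrile at B3LYP-D3(BJ)/def2-SVP, in electronic energy, raises the barrier, counted from the separated molecules, by 1.8 kcal/mol, and going from the gas phase to the SMD (solvation model based on density) continuum model of acetonitrile at B3LYP-D3(BJ)/def2-SVP, in electronic energy, raises the barrier, counted from the separated molecules, by 1.6 kcal/mol. With the other solvent, going from the gas phase to a conductor-like polarizable continuum model of toluene at B3LYP-D3(BJ)/def2-SVP, in electronic energy, moves the barrier, counted from the separated molecules, by 1.0 kcal/mol, which counts as about the same, and going from the gas phase to the SMD (solvation model based on density) continuum model of toluene at B3LYP-D3(BJ)/def2-SVP, in electronic energy, raises the barrier, counted from the separated molecules, by 1.3 kcal/mol.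

Where does the step lead? The path ends with a -27.1 kcal/mol reaction energy in electronic energy between the minima at the two ends of the path at ωB97M-V/def2-TZVP//B3LYP-D3(BJ)/def2-SVP in the gas phase. The same path also shows a -32.1 kcal/mol reaction energy in electronic energy between the minima at the two ends of the path at B3LYP-D3(BJ)/def2-SVP in the gas phase. The relaxed molecules give a -34.5 kcal/mol reaction energy in electronic energy between the separate, relaxed molecules of the two sides at ωB97M-V/def2-TZVP//B3LYP-D3(BJ)/def2-SVP in the gas phase. The blind forecast of -33.0 kcal/mol for the reaction energy in electronic energy between the separate, relaxed molecules of the two sides at ωB97M-V/def2-TZVP//B3LYP-D3(BJ)/def2-SVP in the gas phase came out 1.5 kcal/mol too high, which counts as a hit.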